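On seeing the two structures, the forecaster thought of a ring closure in which four carbons of one molecule meet the carbon-carbon double bond of the other. Let us put the molecules on the board before we follow that thought. The reaction is `F[C:3]([CH:7]=[CH2:4])=[CH2:6].O=C/[CH:2]=[CH:1]/c1ccco1>>O=C[C@H:2]1[CH2:6][C:3](F)=[CH:7][CH2:4][C@@H:1]1c1ccco1`, and partner A is `[CH2:4]=[CH:7][C:3](=[CH2:6])F`, which bears C3, C4, C6 and C7, and partner B is `O=C/[CH:2]=[CH:1]/c1ccco1`, which bears C1 and C2. In partner A the chain runs C6, C3, C7, C4, with the fluorine on C3. In partner B the aldehyde group sits next to C2 and the furyl ring sits on C1. C4-C1 forms and C6-C2 forms, and the drawn product has a six-membered carbocycle with the fluorine still on C3.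

Now the forecaster's argument, kept short. The forecaster reasoned that the aldehyde group pulls density out of the alkene of partner B, and that the furyl ring on C1 pushes some of it back. To the forecaster the fluorine on C3 would act mainly by induction, so it should not help partner A. From this it guessed a barrier in the ordinary range for such a ring closure. On the two new bonds, the forecaster argued that the furyl ring on C1 would get in the way of the approach and spread out whatever character develops at C1, so C4-C1 should stay the longer one. C6-C2 was expected to be the shorter of the two, since the forecaster thought the carbon next to the carbonyl group would bond more readily, a mistaken premise, as the aldehyde group makes the far carbon, C1, the electrophilic end of the alkene. The forecaster concluded that the transition state would lie early on the path.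

We turn to what the calculation has, beginning with geometry. The reacting atoms form a ring of six atoms at the saddle point, endo and with the aldehyde carbonyl group s-cis to the C1-C2 double bond, and the path runs in one stage. For the bond at the furyl-bearing carbon, the optimised saddle point shows a C4-C1 distance of 2.17 Å at the transition state. The forecast of 2.40 Å for C4-C1 was 0.23 Å too long. At the other end of partner A we find a C6-C2 distance of 2.27 Å. On that distance, the forecast of 2.20 Å for C6-C2 was 0.07 Å too short, which counts as a hit. Side by side, C4-C1 at the transition state, 2.17 Å, is shorter than C6-C2, 2.27 Å. The forecaster's guess that C4-C1 would be the longer bond does not hold.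

How far have the bonds come? A word on terms: by bond order is meant the Wiberg bond order in the IAO basis, by charge the IAO charge, at B3LYP-D3(BJ)/def2-SVP. With that settled, C4-C1 has made 40% of its change in bond order at the transition state, and C6-C2 has made 34% of its change in bond order. The calculation also has a synchronicity of 0.91 at the transition state. We can write one figure for the pair on the board: on average the two forming bonds stand at 37% of their change in bond order at the transition state. As for the place of the saddle point on the path, the blind forecast that the transition state would be early holds: the transition state is early.

Which way does charge move between the two molecules? In the calculation, partner A has given up 0.10 e of charge at the transition state. For the frontier orbitals, the gap from the HOMO of partner B to the LUMO of partner A at B3LYP-D3(BJ)/def2-SVP, 5.0 eV, is larger than the gap from the HOMO of partner A to the LUMO of partner B at B3LYP-D3(BJ)/def2-SVP, 4.3 eV.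

That leaves the energies, and we need a convention for them: barriers are counted from the separated molecules; unless something else is named they are given in electronic energy, in the gas phase, at B3LYP-D3(BJ)/def2-TZVP//B3LYP-D3(BJ)/def2-SVP. It helps to split the climb into parts at the level of the geometry: the 22.5 kcal/mol of electronic energy to distort partner A, the 12.0 kcal/mol of electronic energy to distort partner B and the electronic interaction energy of -20.2 kcal/mol between them add up to the barrier of 14.3 kcal/mol in electronic energy above the separated molecules at B3LYP-D3(BJ)/def2-SVP in the gas phase. Between the two molecules, the electronic distortion energy of partner A at B3LYP-D3(BJ)/def2-SVP in the gas phase, 22.5 kcal/mol, is larger than that of partner B, 12.0 kcal/mol. A continuum of acetonitrile is also on hand: going from the gas phase to a conductor-like polarizable continuum model of acetonitrile at B3LYP-D3(BJ)/def2-SVP, in electronic energy, raises the barrier, counted from the separated molecules, by 1.3 kcal/mol. The product side comes out with a -28.5 kcal/mol reaction energy in electronic energy between the separate, relaxed molecules of the two sides at B3LYP-D3(BJ)/def2-TZVP//B3LYP-D3(BJ)/def2-SVP in the gas phase. Other functionals on the same geometry give us a spread to look at; one of them yields a 15.9 kcal/mol barrier in electronic energy above the separated molecules at PBE0-D3(BJ)/def2-TZVP//B3LYP-D3(BJ)/def2-SVP in the gas phase, and another yields a 22.0 kcal/mol barrier in electronic energy above the separated molecules at ωB97X-D/def2-TZVP//B3LYP-D3(BJ)/def2-SVP in the gas phase. At our reference level the saddle point stands at a 19.1 kcal/mol barrier in electronic energy above the separated molecules at B3LYP-D3(BJ)/def2-TZVP//B3LYP-D3(BJ)/def2-SVP in the gas phase. The blind forecast of 16.0 kcal/mol for the barrier in electronic energy above the separated molecules at B3LYP-D3(BJ)/def2-TZVP//B3LYP-D3(BJ)/def2-SVP in the gas phase was 3.1 kcal/mol too low. With the geometries unchanged, a better level, ωB97M-V/def2-TZVP, gives this step a barrier of 19.9 kcal/mol and a reaction energy of -40.8 kcal/mol.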